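The groups on and next to the reacting atoms can be read off the drawing: `CC/[C:3]([C:7](=[OH+])[CH:5]=[CH2:1])=[CH:8]\CC>>CC[C:3]1=[C:7](O)[CH+:5][CH2:1][C@@H:8]1CC`. As drawn, from left to right, this step is a Nazarov cyclisation. The reactant is an open-chain cation with C7 at its centre. C7 carries an oxygen that bears one hydrogen and the formal positive charge, and it is bonded to two further carbons, C3 and C5, each of which belongs to a carbon-carbon double bond. On one side, C5 bears one hydrogen and is doubly bonded to C1, a methylene end with no substituent. On the other side, C3 bears an ethyl group and is doubly bonded to C8, which carries one hydrogen and a second ethyl group; the drawing fixes the geometry of this double bond. The five carbons C1, C5, C7, C3 and C8 thus make up a chain, and its two outer atoms, C1 and C8, are the pair that must become bonded. One atom of this pair is unsubstituted and the other bears an ethyl group.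

The new bond C1-C8 forms and closes the chain into a five-membered carbon ring. C1-C5 drops to a single bond, and C3-C8 drops to a single bond. In the product, C8 is a stereocentre, drawn with one defined configuration, and C1 is a ring methylene. C7 bears a neutral hydroxyl group and shares the ring's drawn double bond with C3, which retains its ethyl group. C5 bears one hydrogen and now carries the formal positive charge.

Both barriers count from the reactant at its lowest located minimum, at B3LYP-D3(BJ)/def2-SVP in the gas phase, with geometries and harmonic frequencies of that level; in this class one molecule passes through the saddle point. Added here is the change in zero-point energy, the energy that a molecule's vibrations keep even at absolute zero. 16.5 kcal/mol in electronic energy, 15.6 kcal/mol with zero-point energy: a correction of -0.9 kcal/mol. Four in five of 133 counted reactions of the class show a correction from -1.0 kcal/mol to -0.5 kcal/mol, median -0.8 kcal/mol. A margin of 0.3 kcal/mol around the electronic barrier less 0.8 kcal/mol took in at least four in five of these reactions: keep it for a further reaction. Here: 15.7 kcal/mol with the median correction, 15.6 kcal/mol by the calculation: 0.1 kcal/mol apart, inside the margin.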